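Which bonds have to be made and broken in the step `COC(=O)[c:9]1oc(=O)[cH:8][cH:7][cH:2]1.CO[C:5]#[C:1]C>>COC(=O)[C@@:9]12OC(=O)[C@@H:8]([CH:7]=[CH:2]1)[C:1](C)=[C:5]2OC`, and where does this step stand in its class?

The step drawn here, read from left to right, is a Diels-Alder reaction of a 2-pyrone with an alkyne.

The bonds to be made are C8-C1 and C9-C5, and no pair of atoms bonded on the left is parted on the right. C1-C5, the triple bond of the alkyne, is a double bond in the product. In the pyrone, C7-C2 rises to a double bond, while C8-C7 and C2-C9 each drop to a single bond.

The left side holds two molecules. The pyrone `COC(=O)[c:9]1oc(=O)[cH:8][cH:7][cH:2]1` is a six-membered lactone: its ring contains one oxygen atom and a carbonyl carbon bonded to that oxygen, and a methyl ester group stands on the other ring carbon bonded to that oxygen. This ester-bearing carbon is C9. C8 is bonded to the carbonyl carbon and carries one hydrogen, and C7 and C2 carry one hydrogen each. The alkyne `CO[C:5]#[C:1]C` carries a methoxy group on C5 and a methyl group on C1.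

The right side holds one molecule, the bicyclic lactone `COC(=O)[C@@:9]12OC(=O)[C@@H:8]([CH:7]=[CH:2]1)[C:1](C)=[C:5]2OC`. Its bridgeheads are C9 and C8, and three bridges link them: the ring oxygen with the carbonyl carbon, C2 with C7, and C5 with C1. C9 is bonded to the ring oxygen, the ester carbon, C2 and C5. C8 is bonded to its hydrogen, the carbonyl carbon, C7 and C1. The methoxy group stands on C5 and the methyl group on C1 in the product.

Both levels are run on one set of geometries, from B3LYP-D3(BJ)/def2-SVP; all energies are electronic energies in the gas phase; by reaction energy is meant the difference between the separate, relaxed molecules of the two sides.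

For this step the calculation gives a reaction energy of -39.5 kcal/mol at B3LYP-D3(BJ)/def2-SVP and of -44.0 kcal/mol at ωB97M-V/def2-TZVP; the shift is -4.5 kcal/mol.

In this class, with 389 steps counted, shifts run from -3.2 kcal/mol to -1.2 kcal/mol in eight cases of ten, with a median of -2.1 kcal/mol; this step, one of those counted, lies under that span.

For a further step in this class, its reaction energy at B3LYP-D3(BJ)/def2-SVP less 2.1 kcal/mol stands for the one at ωB97M-V/def2-TZVP, usually to within 1.1 kcal/mol, as far as that span reaches from the median; the margin is on the shift between the two levels alone, not on how accurate either level is.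

For this step the rule yields -39.5 kcal/mol less 2.1 kcal/mol, that is -41.6 kcal/mol; the value computed at ωB97M-V/def2-TZVP is -44.0 kcal/mol, 2.4 kcal/mol away, outside the margin.

How often such an estimate holds was counted on some computed cases of the class; for further cases it may hold less often.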